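The structures of this case, `c12cc(/N=C/c3cc(Br)c[c:9]c3OC[CH:7]=[CH2:5])ccc1[nH]c(=O)[nH]2>>[CH:7]1[CH2:5][c:9]2cc(cc(/C=N/c3ccc4[nH]c([nH]c4c3)=O)c2OC1)Br`, place an open valence on the ring carbon C9. The ring carbon next to C9 bears the ether oxygen, and that oxygen is tied through a methylene group to C7, the inner carbon of a terminal double bond that ends in C5. A bromine and an imine group sit on the same ring, neither on a carbon next to C9. The product shows one new bond, C5-C9, and C5-C7 becomes a single bond in the same step. The open valence stands on C7 in the product. This is a six-membered ring closure by an aryl radical on an allyl group.

The forecaster reasoned that the radical at C9 would be very reactive because its unpaired electron would sit in an in-plane orbital with high s character. Forming a strong sigma bond at the expense of a pi bond should release much energy. The forecaster concluded that the transition state should be early, with a long forming bond. The forecaster argued that the tether would add a penalty to the barrier because the short chain would have to bend until C5 reached the in-plane orbital. The forecaster judged that the bromine and the imine side of the molecule would have little effect on the radical.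

The calculation returns C5-C9 of length 2.31 Å at the saddle point, against C5-C9 at 1.51 Å at the path's product end. The blind forecast of 2.30 Å for C5-C9 at the saddle lay 0.01 Å too short. The allyl bond appears as C5-C7 at 1.32 Å at the reactant end, C5-C7 at 1.34 Å at the saddle and C5-C7 at 1.49 Å at the product end.

How high is the step? Barriers start from the reactant-side minimum, in gas-phase electronic energy. A neural network potential named OrbMol v2 provided the coordinates and energies. This step carries a 7.6 kcal/mol barrier. On the height itself, the blind forecast of 7.5 kcal/mol for the barrier lay 0.1 kcal/mol too low. Next comes a reaction energy of -37.4 kcal/mol, from the first minimum to the last. The path began from a single starting conformer. The potential mimics ωB97M-V in def2-TZVPD.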